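Let's begin with the fluoro member as drawn, `Cl[C:6]([CH:3]=[CH2:1])=[CH2:8].O=C1C=C(F)C(=O)[CH:9]=[CH:5]1>>O=C1C=C(F)C(=O)[C@@H:9]2[CH2:8][C:6](Cl)=[CH:3][CH2:1][C@H:5]12`, and ask one plain thing: what sits on or next to the atoms that react? On the diene `[CH2:1]=[CH:3][C:6](=[CH2:8])Cl` the four carbons run C1, C3, C6, C8. The chlorine atom stands on C6, right beside the terminal carbon C8. C1 at the other end carries hydrogens alone, and C3 carries one hydrogen. Now you turn to the dienophile `O=C1[CH:5]=[CH:9]C(=O)C(F)=C1`. Its reacting carbons are C5 and C9, joined by a double bond. Each of them bears one hydrogen and is bonded to a carbonyl carbon. Where is the fluorine atom? It stands on neither of them. Walk round the ring from C9: you meet a carbonyl carbon, and the very next atom is the carbon with the fluorine. Walk the other way from C5: a carbonyl carbon comes next, then a ring carbon with one hydrogen, and then the carbon with the fluorine.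

What has to happen to these atoms? Two new bonds form, C1-C5 and C8-C9. Read round the new ring and you pass C1, C3, C6, C8, C9, C5 and come back to C1. Inside it, C3-C6 rises to a double bond. C1-C3 drops to a single bond, and C6-C8 drops to a single bond. On the dienophile's side, C5-C9 drops to a single bond. The product is `O=C1C=C(F)C(=O)[C@@H]2CC(Cl)=CC[C@H]12`. Look at it closely and you find the chlorine on the new ring's double bond, while both carbonyl groups and the carbon with the fluorine stay as they were drawn.

Now for what changes from member to member. The diene stays the same throughout. The dienophile of the chloro member is `O=C1[CH:5]=[CH:9]C(=O)C(Cl)=C1`, that of the bromo member is `O=C1[CH:5]=[CH:9]C(=O)C(Br)=C1`, and that of the methylthio member is `CSC1=CC(=O)[CH:5]=[CH:9]C1=O`. Check the position of the group in each drawing, and you will see that it stands on the same ring carbon every time, on the ring double bond that stays as drawn. Every member also pairs C8, the diene end beside the chlorine, with C9, the carbon one carbonyl carbon away from the group. So the variation sits outside the reacting atoms in all four.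

How can you sort the members? Take the atom attached to the ring. The fluoro, chloro and bromo members each carry a single halogen atom there. The methylthio member carries a sulfur atom, and that sulfur holds a methyl group of its own. Ring size gives you nothing to sort by, for the reacting atoms form a ring of six atoms in every member.

That leaves the open questions. How high is the barrier, and does it change with the group? What else changes from member to member along with it?

The energies need one convention, and here it is: unless the sentence names something else, read every energy as electronic energy at ωB97M-V/def2-TZVP on geometries from B3LYP-D3(BJ)/def2-SVP in the gas phase and every barrier as measured from the separated molecules. So how high is the climb? In rising order of the barrier in electronic energy above the separated molecules at ωB97M-V/def2-TZVP//B3LYP-D3(BJ)/def2-SVP in the gas phase: the bromo member, 16.0 kcal/mol, and the chloro member, 16.1 kcal/mol, and the methylthio member, 16.1 kcal/mol, and the fluoro member, 16.2 kcal/mol, about the same. The span across the series comes to a range of 0.2 kcal/mol between the lowest and the highest value of the barrier in electronic energy above the separated molecules at ωB97M-V/def2-TZVP//B3LYP-D3(BJ)/def2-SVP in the gas phase in the series.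

Which other quantity might move along with the barrier? Take one at a time, and begin with the reaction energy. In rising order of the reaction energy in electronic energy between the separate, relaxed molecules of the two sides at ωB97M-V/def2-TZVP//B3LYP-D3(BJ)/def2-SVP in the gas phase: the fluoro member, -45.9 kcal/mol, and the methylthio member, -45.9 kcal/mol, and the bromo member, -45.8 kcal/mol, and the chloro member, -45.8 kcal/mol, about the same.

Now for geometry and charge, with one convention again: the bond orders are of Wiberg's kind, in the IAO basis and the charges are IAO charges, at B3LYP-D3(BJ)/def2-SVP. What about the saddle points themselves: how far along the path do they lie? The transition state is early in all four members.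

Next, compare the two new bonds at those saddle points. Do they have equal lengths, member by member? Begin with the heaviest halogen atom on your list. C1-C5 at the transition state of the bromo member, 2.28 Å, is longer than C8-C9, 2.23 Å. Move up to chlorine on the ring, where the calculation finds lengths of 2.27 Å for C1-C5 and 2.24 Å for C8-C9 at the transition state of the chloro member, and at the transition state of the chloro member, C8-C9 and C1-C5 are about equally far along. Now the fluoro member: C1-C5 at the transition state of the fluoro member, 2.27 Å, and C8-C9, 2.25 Å, are about the same, and at the transition state of the fluoro member, C8-C9 and C1-C5 are about equally far along. The sulfur group is the one left to read. Here, C1-C5 at the transition state of the methylthio member, 2.25 Å, and C8-C9, 2.25 Å, are about the same, and at the transition state of the methylthio member, C1-C5 and C8-C9 are about equally far along.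

One atom remains to ask about: C9, the reacting carbon one carbonyl carbon away from the group. What charge does it carry at the saddle point in each member? The optimised structures have a charge of -0.18 e on C9 at the transition state of the fluoro member and a charge of -0.17 e on C9 at the transition state of the chloro member. Beside these two stand a charge of -0.17 e on C9 at the transition state of the bromo member and a charge of -0.17 e on C9 at the transition state of the methylthio member. The members are compared by their exo transition states, and the endo ones are left out.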